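`CC[N+:2](=[CH2:5])[O-:8].CO[C:9]#[CH:6]>>CC[N:2]1[CH2:5][C:9](OC)=[CH:6][O:8]1`

`COC(=O)C[N+:2](=[CH2:5])[O-:8].CO[C:9]#[CH:6]>>COC(=O)C[N:2]1[CH2:5][C:9](OC)=[CH:6][O:8]1`

The pair shown is made of two reactions of a single class: from left to right as drawn, a 1,3-dipolar cycloaddition of a nitrone to an alkyne each time.

The ethyl member and the (methoxycarbonyl)methyl member share one left-hand partner, the alkyne, in which C9 carries a methoxy group, C6 carries a hydrogen, and a triple bond joins the two. The other molecule on the left is in each case a nitrone: N2 bears a formal positive charge and is double-bonded to the methylene carbon C5, and O8, bonded to N2, bears a formal negative charge. On the right-hand side of each reaction stands one neutral molecule, a five-membered ring running N2, C5, C9, C6, O8 and back to N2. Two bonds are present there that the left-hand side lacks: C5-C9 and O8-C6 form. C5-N2 drops to a single bond, and C9-C6 is drawn as a double bond in place of the triple bond. The formal charges on N2 and O8 are gone. The one group that is changed is the substituent on N2: an ethyl group in the ethyl member, a (methoxycarbonyl)methyl group in the (methoxycarbonyl)methyl member. It stands on N2 on both sides, directly on an atom whose bonds change; its methylene carbon is bonded to N2, and the ester group lies one atom further off.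

The level B3LYP-D3(BJ)/def2-SVP and electronic energy are common to the four reaction energies; the four numbers rest on the structures optimised in the gas phase; for both members the reaction energy is taken between the separate, relaxed molecules of the two sides, right-hand side less left-hand side; lower means further towards the negative; at 1.0 kcal/mol or less apart, two reaction energies are too close to call. The reaction energies in the gas phase are -53.6 kcal/mol (the ethyl member) and -57.0 kcal/mol (the (methoxycarbonyl)methyl member): a difference of 3.4 kcal/mol, and the (methoxycarbonyl)methyl member lies lower. For the reaction energy in a conductor-like polarizable continuum model of acetonitrile the calculation returns -48.8 kcal/mol for the ethyl member and -51.6 kcal/mol for the (methoxycarbonyl)methyl member; the (methoxycarbonyl)methyl member's reaction energy is the lower of the two, by 2.8 kcal/mol. The difference, the (methoxycarbonyl)methyl member's reaction energy less the ethyl member's, is itself a reaction energy: that of a formal exchange, the (methoxycarbonyl)methyl member's reaction run forwards and the ethyl member's run backwards. The shifts from the gas phase to the conductor-like model of acetonitrile are +4.8 kcal/mol (the ethyl member) and +5.4 kcal/mol (the (methoxycarbonyl)methyl member); the difference was -3.4 kcal/mol and becomes -2.8 kcal/mol: a change of 0.6 kcal/mol. Within the class (301 counted pairs from 307 reactions), this change of medium shifts a reaction energy by 5.4 kcal/mol and the difference within a pair by 0.4 kcal/mol, median sizes; in eight pairs out of ten the difference changes by at most 1.0 kcal/mol; for the 193 pairs that can be ranked in the gas phase, the ranking in the conductor-like model of acetonitrile is the same in 174, reversed in none and too close to call in 19; that count includes this pair. For a pair of the class that was not counted, carry the difference in the gas phase over unchanged; eight times out of ten the difference in the conductor-like model of acetonitrile lies within 1.0 kcal/mol of that; in 174 of the 193 ranked pairs the lower member stays the same; the 0.4 kcal/mol of a difference compares with 5.4 kcal/mol for a reaction energy on its own: at least double; agreement between the two settings is counted; the accuracy of the continuum model is a separate matter. For this pair the rule is off by 0.6 kcal/mol, a miss within the 1.0 kcal/mol that covers eight pairs in ten; the ranking is the same both times: the (methoxycarbonyl)methyl member lies lower in the gas phase and in the conductor-like model of acetonitrile.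

How often such an estimate holds was counted on some computed cases of the class; for further cases it may hold less often.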